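Here is today's step, and I want you to read it slowly from left to right: `COC[C:3]1=[CH:4][C@:1](C)([C:6](=O)OC)[CH:8]=[CH:2]1>>COC[C:3]1=[CH:2][C@@H:8]([C:6](=O)OC)[C:1](C)=[CH:4]1`.

As drawn, from left to right, this step is a [1,5]-sigmatropic shift of an acyl group around a cyclopentadiene ring.

Now put yourself in the place of somebody who has only these structures in front of them. The forecaster pictured the ester carbon C6 bridging C1 and C8 in a single transition state. It also pictured the pi system of the ring spread around the ring at that point.

What can you read off the drawing? C1 is a quaternary carbon. It carries a methyl group and the ester carbon C6, and the ring joins it to C4 and C8. C3-C4 and C8-C2 are drawn double, and C3 carries the methoxymethyl group. What has to change? C6-C1 breaks and C6-C8 forms. C8 ends up with its hydrogen and the ester group, and C1 becomes an alkene carbon that keeps its methyl group. In the ring, C3-C4 and C8-C2 drop to single bonds, while C1-C4 and C2-C3 rise to double bonds.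

How high should the climb be? The forecaster reasoned that the carbonyl pi system could overlap with the ring pi orbitals in the bridged geometry. It expected the ester group to migrate more easily than a plain alkyl group would. It also expected the tight bridged structure to add a free-energy penalty.

And where should the transition state stand on the path? The forecaster argued that a methyl group on an alkene carbon and a more substituted diene should give the product a mild advantage. It reasoned that this slight push and the symmetric nature of the shift should give a central transition state. The forecaster expected two partial bonds of comparable length, with the bond to C8 marginally longer than the bond to C1.

Let us turn to the calculation, with one convention to settle beforehand: unless something else is named, an energy here is a free energy (harmonic, 1 atm) at ωB97M-V/def2-TZVP on geometries from B3LYP-D3(BJ)/def2-SVP in the gas phase, and a barrier is counted from the reactant at its lowest located minimum.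

Take the two ends of the step to begin with. Between them you have a reaction energy of -4.7 kcal/mol in free energy (harmonic, 1 atm) between the separate, relaxed molecules of the two sides at ωB97M-V/def2-TZVP//B3LYP-D3(BJ)/def2-SVP in the gas phase.

And the climb? It comes out as a barrier of 29.4 kcal/mol in free energy (harmonic, 1 atm) above the reactant at its lowest located minimum at ωB97M-V/def2-TZVP//B3LYP-D3(BJ)/def2-SVP in the gas phase.

The blind forecast of 28.0 kcal/mol for the barrier in free energy (harmonic, 1 atm) above the reactant at its lowest located minimum at ωB97M-V/def2-TZVP//B3LYP-D3(BJ)/def2-SVP in the gas phase lies 1.4 kcal/mol under the calculated value and counts as a hit.

What sort of saddle point is this? It has a single imaginary frequency of 630i cm-1. C6-C8 makes up 52% of the stretching of the two forming and breaking bonds in the imaginary mode, and C6-C1 makes up 48% of the stretching of the two forming and breaking bonds in the imaginary mode.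

Take the bond that forms. The optimised structure has a C6-C8 distance of 1.84 Å at the transition state, set against a C6-C8 distance of 1.52 Å at the product end of the path.

The blind forecast of 2.20 Å for C6-C8 at the transition state is 0.36 Å longer than the calculated value.

Now the bond that breaks. The path starts with a C6-C1 distance of 1.54 Å at the reactant end of the path and then has a C6-C1 distance of 1.85 Å at the transition state.

The forecast of 2.15 Å for C6-C1 is 0.30 Å longer than the calculated value.

Lengths are one measure, and bond orders are another. The charges are IAO charges and the bond orders are of Wiberg's kind, in the IAO basis, at B3LYP-D3(BJ)/def2-SVP.

The two bonds at C6 show a bond order of 0.47 for C6-C8 at the transition state and a bond order of 0.46 for C6-C1. Around the ring, you find a bond order of 1.31 for C1-C4 and a bond order of 1.40 for C2-C3. Beside these stand a bond order of 1.35 for C8-C2 and a bond order of 1.42 for C3-C4.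

What about the charge on the migrating carbon? The path has C6 with a charge of 0.51 e at the reactant end of the path, and then C6 with a charge of 0.51 e at the transition state.

How does the path run? The path runs in one stage, and along the path C6-C1 and C6-C8 change together.

How far have the bonds come at the saddle point? C6-C8 stands at 49% of its change in bond order at the transition state, and C6-C1 stands at 51% of its change in bond order. The two forming and breaking bonds have made 50% of their change in bond order on average.

The blind forecast that the transition state would be central holds: this is a central transition state.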